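`C/[CH:3]=[CH:7]/[CH:9]=[CH2:5].Brc1ccc(C[CH:6]=[O:4])cc1`

Each partner has one substituent on a reacting atom. In the first molecule, the four carbons C3, C7, C9 and C5 form a chain with two double bonds: C3 bears a methyl group and C5 is a methylene end. In the second molecule, C6 is an aldehyde carbon double-bonded to O4, and a methylene group links it to a benzene ring with a bromine atom opposite that link. The step as drawn is `C/[CH:3]=[CH:7]/[CH:9]=[CH2:5].Brc1ccc(C[CH:6]=[O:4])cc1>>C[C@H:3]1[CH:7]=[CH:9][CH2:5][O:4][C@H:6]1Cc1ccc(Br)cc1`.

The step drawn here, read from left to right, is a hetero-Diels-Alder reaction of a diene with a heterodienophile.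

Two bonds form, C3-C6 and C5-O4, and they close a ring of six atoms in the product. In the drawing, C3-C7, C9-C5 and C6-O4 each drop to a single bond, and C7-C9 rises to a double bond. The methyl-bearing C3 and the substituted C6 end up as neighbours in that ring.

The saddle point and the minima on both sides were optimised at B3LYP-D3(BJ)/def2-SVP. At the saddle point the reacting atoms form a ring of six atoms, and the transition state is endo. Every other level here is a single point on those geometries. How high is the barrier at the level of the optimisation? What do the other levels give for this saddle point, and what do they give for the reaction energy?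

The level is B3LYP-D3(BJ)/def2-SVP in the gas phase, the energies are given in electronic energy and a barrier is counted from the separated molecules, unless something else is named. The optimised saddle point comes with a 17.6 kcal/mol barrier above the separated molecules, in electronic energy at B3LYP-D3(BJ)/def2-SVP in the gas phase. The first single-point level keeps the basis set and has a 30.4 kcal/mol barrier above the separated molecules, in electronic energy at B3LYP/def2-SVP//B3LYP-D3(BJ)/def2-SVP in the gas phase. The second changes the basis set alone and has a 22.7 kcal/mol barrier above the separated molecules, in electronic energy at B3LYP-D3(BJ)/def2-TZVP//B3LYP-D3(BJ)/def2-SVP in the gas phase. With that basis set and another functional, the step has a 19.9 kcal/mol barrier above the separated molecules, in electronic energy at PBE0-D3(BJ)/def2-TZVP//B3LYP-D3(BJ)/def2-SVP in the gas phase. The last level of the series differs in both functional and basis set, and it has a 19.8 kcal/mol barrier above the separated molecules, in electronic energy at M06-2X/6-31G(d)//B3LYP-D3(BJ)/def2-SVP in the gas phase.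

Now the two ends of the step. The optimisation level itself gives a reaction energy that comes to -26.0 kcal/mol between the separate, relaxed molecules of the two sides, in electronic energy at B3LYP-D3(BJ)/def2-SVP in the gas phase. The series continues with a reaction energy that comes to -17.9 kcal/mol between the separate, relaxed molecules of the two sides, in electronic energy at B3LYP/def2-SVP//B3LYP-D3(BJ)/def2-SVP in the gas phase. Next stands a reaction energy that comes to -18.2 kcal/mol between the separate, relaxed molecules of the two sides, in electronic energy at B3LYP-D3(BJ)/def2-TZVP//B3LYP-D3(BJ)/def2-SVP in the gas phase. The fourth entry is a reaction energy that comes to -28.3 kcal/mol between the separate, relaxed molecules of the two sides, in electronic energy at PBE0-D3(BJ)/def2-TZVP//B3LYP-D3(BJ)/def2-SVP in the gas phase. The series closes with a reaction energy that comes to -33.0 kcal/mol between the separate, relaxed molecules of the two sides, in electronic energy at M06-2X/6-31G(d)//B3LYP-D3(BJ)/def2-SVP in the gas phase.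

Each barrier can now be set against the one at the level of the optimisation, in the order used above. For the first single point, from B3LYP-D3(BJ)/def2-SVP to B3LYP/def2-SVP//B3LYP-D3(BJ)/def2-SVP the barrier, counted from the separated molecules, rises by 12.8 kcal/mol; both barriers are in electronic energy in the gas phase. For the second, from B3LYP-D3(BJ)/def2-SVP to B3LYP-D3(BJ)/def2-TZVP//B3LYP-D3(BJ)/def2-SVP the barrier, counted from the separated molecules, rises by 5.1 kcal/mol; both barriers are in electronic energy in the gas phase. For the third, from B3LYP-D3(BJ)/def2-SVP to PBE0-D3(BJ)/def2-TZVP//B3LYP-D3(BJ)/def2-SVP the barrier, counted from the separated molecules, rises by 2.3 kcal/mol; both barriers are in electronic energy in the gas phase. For the fourth, from B3LYP-D3(BJ)/def2-SVP to M06-2X/6-31G(d)//B3LYP-D3(BJ)/def2-SVP the barrier, counted from the separated molecules, rises by 2.2 kcal/mol; both barriers are in electronic energy in the gas phase.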